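Question: for `[H]/N=[CH:5]/[C:7](=C)C.C[NH:2]N>>C=[C:7](C)[N:2](C)N.N=[CH2:5]`, how high is the barrier, how long are the two forming bonds at the saddle point, and where between the two sides does the transition state stand?

The forecaster could see the drawn structures, the list of changing bonds and the method; it could see no number of the calculation. The reactants are `[H]/N=[CH:5]/[C:7](=C)C` and `C[NH:2]N`, the products `C=[C:7](C)[N:2](C)N` and `N=[CH2:5]`. Read off these drawings, H2-C5 forms and N2-C7 forms, while N2-H2 breaks and C7-C5 breaks. The four reacting atoms make a ring of four atoms at the transition state. In the reactant, C7 carries a methyl group, a terminal methylene group and the imine carbon C5. N2 carries a methyl group, an amino group and H2.

The forecaster reasoned that so small a ring would force the hydrogen to move at a sharp bend. It thought that the lone pair on N2 would have to reach C7 while H2 was still partly bound. Orbital overlap in such an arrangement was expected to be poor, so the barrier should be large. The forecaster judged that the methyl group and the amino group on N2 would make the nitrogen a somewhat better nucleophile. The methyl group on C7 was expected to steady some positive character at that carbon. The forecaster argued that the reaction would destroy the conjugation of the two double bonds, and that it would trade a strong carbon-carbon single bond for a carbon-nitrogen bond. The products were therefore expected to lie above the reactants, and the transition state should then be late. The forecaster pictured the new bond to H2 as fairly short and the new bond to N2 as well formed.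

The RGD1 data set gives the saddle point and the energies: electronic energies at B3LYP-D3/TZVP in the gas phase, each side as the set optimised it, each molecule on its own. Ours, on the set's geometries, are the bond orders (Wiberg, IAO basis) and the IAO charges, at B3LYP-D3(BJ)/def2-SVP. The set assigned the saddle point to this reaction with a trained classifier, and it reports no path followed from it at a DFT level.

The geometry comes before the energies. For the hydrogen and its new partner, the optimised saddle point has an H2-C5 distance of 2.06 Å at the transition state. The forecast of 1.40 Å for H2-C5 is 0.66 Å shorter than the calculated value. Between nitrogen and the alkene carbon the same structure shows an N2-C7 distance of 1.51 Å. On that second length, the forecast of 1.95 Å for N2-C7 is 0.44 Å longer than the calculated value. The two breaking bonds stand at an N2-H2 distance of 1.04 Å and a C7-C5 distance of 2.38 Å.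

Next comes the share of its change that each bond has made. Among the forming bonds, H2-C5 has made 9% of its change in bond order, and N2-C7 has made 80% of its change in bond order. Among the breaking bonds, N2-H2 has made 18% of its change in bond order, and C7-C5 has made 78% of its change in bond order. Over the whole ring, the four forming and breaking bonds have made 46% of their change in bond order on average. As to the position of the saddle point, the blind forecast that the transition state would be late does not hold: the transition state is central.

Now the energies. Between the two sides the calculation finds a reaction energy that comes to 6.1 kcal/mol. The back reaction has a reverse barrier of 73.3 kcal/mol above the separate products. In the forward direction the computed result is a 79.4 kcal/mol barrier above the separate reactants. The blind forecast of 52.0 kcal/mol for the barrier lies 27.4 kcal/mol under the calculated value.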